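The diene `C[C:7]1=[CH:8]C[CH:2]=[CH:9]1` is a five-membered ring with a methyl group on C7. C7 is bonded directly to C8, one end of the diene unit C8, C7, C9, C2. The other end, C2, is bonded to C9, which bears only hydrogen, and the two ends are also linked through the ring's methylene carbon. The partner `c1coc([CH:3]=[O:6])n1` is an aldehyde. Its C3 bears one hydrogen and the oxazole ring, attached at the ring carbon that stands between the ring oxygen and the ring nitrogen, and O6 bears no substituent at all.

Two bonds form on every path, each from one end of the diene to one atom of the aldehyde group. C3-O6 drops to a single bond, C8-C7 and C9-C2 drop to single bonds, and C7-C9 rises to a double bond. The fork lies in the pairing of the atoms. The meta paths join C8 to C3 and C2 to O6, as drawn in `C[C:7]1=[CH:8]C[CH:2]=[CH:9]1.c1coc([CH:3]=[O:6])n1>>C[C:7]1=[CH:9][C@H:2]2C[C@@H:8]1[C@@H:3](c1ncco1)[O:6]2`. The para paths join C2 to C3 and C8 to O6, as drawn in `C[C:7]1=[CH:8]C[CH:2]=[CH:9]1.c1coc([CH:3]=[O:6])n1>>C[C:7]1=[CH:9][C@H:2]2C[C@@H:8]1[O:6][C@H:3]2c1ncco1`. Each pairing then goes by two names, endo and exo, with the same bonds and products of different configuration: `CC1=C[C@H]2C[C@@H]1[C@H](c1ncco1)O2` is the exo meta product and `CC1=C[C@@H]2C[C@H]1O[C@H]2c1ncco1` the exo para product.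

From these structures the forecaster reasoned that the methyl group on C7 would push electron density onto C8. It reasoned that C3 would be the electrophilic end of the aldehyde and that the carbon-carbon bond would decide the barrier. The forecaster expected that both meta paths would lie below both para paths. The forecaster expected endo to lie below exo within each pairing because the oxazole ring could interact with the developing diene orbitals. The forecaster judged that the split between the pairings would be larger than the split between endo and exo.

What follows is electronic energy at ωB97M-V/def2-TZVP on geometries from B3LYP-D3(BJ)/def2-SVP in the gas phase, with each barrier counted from the separated molecules, wherever nothing else is named. The blind forecast that the barriers would rise in the order the endo meta path, the exo meta path, the endo para path and the exo para path holds as far as the calculation tells them apart: in rising order of the barrier in electronic energy above the separated molecules at ωB97M-V/def2-TZVP//B3LYP-D3(BJ)/def2-SVP in the gas phase: the endo meta path, 14.2 kcal/mol; the endo para path, 16.4 kcal/mol, and the exo meta path, 16.7 kcal/mol, about the same; the exo para path, 18.3 kcal/mol.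

The transition states come next. In each of them the reacting atoms form a ring of six atoms. Charges are IAO charges and bond orders are Wiberg bond orders in the IAO basis, at B3LYP-D3(BJ)/def2-SVP. For endo meta, C8-C3 stands at 53% of its change in bond order at the transition state of the endo meta path, and C2-O6 stands at 40% of its change in bond order. For exo meta, C8-C3 stands at 52% of its change in bond order at the transition state of the exo meta path, and C2-O6 stands at 40% of its change in bond order. The para pairing puts the new carbon-carbon bond on C2: C2-C3 stands at 51% of its change in bond order at the transition state of the endo para path, and C8-O6 stands at 43% of its change in bond order. For exo para, C2-C3 stands at 50% of its change in bond order at the transition state of the exo para path, and C8-O6 stands at 44% of its change in bond order. The transition state is central in all four paths.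

The charges of the two endo structures can be set side by side, beginning with the diene ends. The optimised endo meta structure has -0.14 e on C8 at the transition state of the endo meta path and 0.01 e on C2. On the aldehyde atoms it has 0.12 e on C3 and -0.46 e on O6. The optimised endo para structure has -0.13 e on C2 at the transition state of the endo para path and 0.01 e on C8. On the aldehyde atoms it has 0.11 e on C3 and -0.45 e on O6.

The two endo paths differ in the pairing of the atoms alone. The barrier in electronic energy above the separated molecules at ωB97M-V/def2-TZVP//B3LYP-D3(BJ)/def2-SVP in the gas phase of the endo para path lies 2.2 kcal/mol above that of the endo meta path. On that comparison, the endo meta path is favoured over the endo para path, of the paths computed. The meta pairing has its own comparison of endo and exo: the barrier in electronic energy above the separated molecules at ωB97M-V/def2-TZVP//B3LYP-D3(BJ)/def2-SVP in the gas phase of the exo meta path lies 2.5 kcal/mol above that of the endo meta path. Across all four paths the calculation spans a range of 4.1 kcal/mol between the lowest and the highest value of the barrier in electronic energy above the separated molecules at ωB97M-V/def2-TZVP//B3LYP-D3(BJ)/def2-SVP in the gas phase in the series.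

From the transition states the reasoning passes to the products. For the four paths, in rising order of the reaction energy in electronic energy between the separate, relaxed molecules of the two sides at ωB97M-V/def2-TZVP//B3LYP-D3(BJ)/def2-SVP in the gas phase: the endo meta path, -14.6 kcal/mol, and the exo meta path, -14.1 kcal/mol, and the endo para path, -13.9 kcal/mol, and the exo para path, -13.9 kcal/mol, about the same.

Two further values belong beside the endo comparison. The calculation also has a barrier of 12.0 kcal/mol in electronic energy above the separated molecules at B3LYP-D3(BJ)/def2-SVP in the gas phase on the endo meta path. Next to it stands a barrier of 13.6 kcal/mol in electronic energy above the separated molecules at B3LYP-D3(BJ)/def2-SVP in the gas phase on the endo para path.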